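`F[C:8]([CH:2]=[CH2:4])=[CH2:3].N#Cc1cccc([CH:9]=[O:1])c1`

Six atoms form the ring in which the bonds change at the transition state, C3, C8, C2, C4, O1 and C9, in the reaction `F[C:8]([CH:2]=[CH2:4])=[CH2:3].N#Cc1cccc([CH:9]=[O:1])c1>>N#Cc1cccc([C@@H:9]2[CH2:3][C:8](F)=[CH:2][CH2:4][O:1]2)c1`. This transition state is exo.

As drawn, from left to right, this step is a hetero-Diels-Alder reaction of a diene with a heterodienophile.

What do the drawn structures demand of these atoms? In the diene `[CH2:4]=[CH:2][C:8](=[CH2:3])F`, C3 and C4 are the two methylene ends, and fluorine stands on C8. In the heterodienophile `N#Cc1cccc([CH:9]=[O:1])c1`, C9 is double-bonded to O1 and is attached to the benzene ring, which also carries the cyano group. Two bonds form, C3-C9 and C4-O1. C8-C2 rises to a double bond. C3-C8, C2-C4 and C9-O1 each drop to a single bond. The product `N#Cc1cccc([C@@H:9]2[CH2:3][C:8](F)=[CH:2][CH2:4][O:1]2)c1` has a six-membered ring holding one oxygen atom, and fluorine still stands on C8.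

Where do the energies of this step come from? The saddle point and the minima on both sides were optimised at B3LYP-D3(BJ)/def2-SVP, and every other level named below is a single point on those geometries.

How high is the barrier at the geometry's own level, and what does the whole step come to? Unless something else is named, barriers are counted from the separated molecules and given in electronic energy, in the gas phase, at B3LYP-D3(BJ)/def2-SVP. The calculation finds a barrier of 20.1 kcal/mol above the separated molecules, in electronic energy at B3LYP-D3(BJ)/def2-SVP in the gas phase. For the whole step there is a reaction energy that comes to -23.4 kcal/mol between the separate, relaxed molecules of the two sides, in electronic energy at B3LYP-D3(BJ)/def2-SVP in the gas phase.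

What does B3LYP/6-31G(d) give on the same structures? This single point has a barrier of 27.2 kcal/mol above the separated molecules, in electronic energy at B3LYP/6-31G(d)//B3LYP-D3(BJ)/def2-SVP in the gas phase. Across the step it brings a reaction energy that comes to -16.9 kcal/mol between the separate, relaxed molecules of the two sides, in electronic energy at B3LYP/6-31G(d)//B3LYP-D3(BJ)/def2-SVP in the gas phase. Going from B3LYP-D3(BJ)/def2-SVP to B3LYP/6-31G(d)//B3LYP-D3(BJ)/def2-SVP, in electronic energy in the gas phase, raises the barrier, counted from the separated molecules, by 7.1 kcal/mol.

Which numbers come with B3LYP-D3(BJ)/def2-TZVP, where the basis set is the thing that differs from the geometry's own level? The saddle point now carries a barrier of 23.2 kcal/mol above the separated molecules, in electronic energy at B3LYP-D3(BJ)/def2-TZVP//B3LYP-D3(BJ)/def2-SVP in the gas phase. The two ends of the step are separated by a reaction energy that comes to -17.2 kcal/mol between the separate, relaxed molecules of the two sides, in electronic energy at B3LYP-D3(BJ)/def2-TZVP//B3LYP-D3(BJ)/def2-SVP in the gas phase. Going from B3LYP-D3(BJ)/def2-SVP to B3LYP-D3(BJ)/def2-TZVP//B3LYP-D3(BJ)/def2-SVP, in electronic energy in the gas phase, raises the barrier, counted from the separated molecules, by 3.1 kcal/mol.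

The next two levels share one functional and differ in basis set. What does M06-2X/6-311+G(d,p) give? This single point yields a barrier of 23.9 kcal/mol above the separated molecules, in electronic energy at M06-2X/6-311+G(d,p)//B3LYP-D3(BJ)/def2-SVP in the gas phase. Its figure for the step is a reaction energy that comes to -26.1 kcal/mol between the separate, relaxed molecules of the two sides, in electronic energy at M06-2X/6-311+G(d,p)//B3LYP-D3(BJ)/def2-SVP in the gas phase. Going from B3LYP-D3(BJ)/def2-SVP to M06-2X/6-311+G(d,p)//B3LYP-D3(BJ)/def2-SVP, in electronic energy in the gas phase, raises the barrier, counted from the separated molecules, by 3.8 kcal/mol.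

And what does M06-2X/def2-TZVP give? This single point yields a barrier of 25.0 kcal/mol above the separated molecules, in electronic energy at M06-2X/def2-TZVP//B3LYP-D3(BJ)/def2-SVP in the gas phase. For the step it has a reaction energy that comes to -25.4 kcal/mol between the separate, relaxed molecules of the two sides, in electronic energy at M06-2X/def2-TZVP//B3LYP-D3(BJ)/def2-SVP in the gas phase. Going from B3LYP-D3(BJ)/def2-SVP to M06-2X/def2-TZVP//B3LYP-D3(BJ)/def2-SVP, in electronic energy in the gas phase, raises the barrier, counted from the separated molecules, by 4.9 kcal/mol.

One level remains: what does ωB97M-V/def2-TZVP give? The saddle point here has a barrier of 25.1 kcal/mol above the separated molecules, in electronic energy at ωB97M-V/def2-TZVP//B3LYP-D3(BJ)/def2-SVP in the gas phase. The step comes with a reaction energy that comes to -25.1 kcal/mol between the separate, relaxed molecules of the two sides, in electronic energy at ωB97M-V/def2-TZVP//B3LYP-D3(BJ)/def2-SVP in the gas phase. Going from B3LYP-D3(BJ)/def2-SVP to ωB97M-V/def2-TZVP//B3LYP-D3(BJ)/def2-SVP, in electronic energy in the gas phase, raises the barrier, counted from the separated molecules, by 5.0 kcal/mol.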